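In `COC[N:5]=[N+:4]=[N-:6].Brc1ccc([C:1]#[CH:3])cc1>>COC[n:5]1[n:4][n:6][cH:3][c:1]1-c1ccc(Br)cc1` I have to make two bonds: N5-C1 and N6-C3. No bond has to break outright. N5 carries the methoxymethyl group, and C1 carries the bromophenyl ring. N6 is the free end of the azide, and C3 is the alkyne carbon with the hydrogen. So the two ends of the azide chain close onto the two alkyne carbons. N5-N4 and N4-N6 end up as ring bonds, and so does C1-C3, which starts out triple. That settles the drawing.

The step drawn here, read from left to right, is a 1,3-dipolar cycloaddition of an azide to an alkyne.

Now the structures. The saddle point and the minima on both sides were optimised at B3LYP-D3(BJ)/def2-SVP in gas phase, and at the saddle point the reacting atoms form a ring of five atoms. Every other level here is a single point on those structures. How high is the barrier at the level of the geometry? What does ωB97X-D/def2-SVP give on those structures? And ωB97X-D/def2-TZVP?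

I fix the convention now: what follows is electronic energy at B3LYP-D3(BJ)/def2-SVP in the gas phase, with each barrier counted from the separated molecules, wherever nothing else is named.

I start at the geometry's own level, where the calculation puts the step at a 12.0 kcal/mol barrier at B3LYP-D3(BJ)/def2-SVP in the gas phase, in electronic energy, above the separated molecules. Then I keep the structures and switch functional, and I have a 15.5 kcal/mol barrier at ωB97X-D/def2-SVP//B3LYP-D3(BJ)/def2-SVP in the gas phase, in electronic energy, above the separated molecules. On those same geometries I keep that functional and switch basis set, and I have a 19.7 kcal/mol barrier at ωB97X-D/def2-TZVP//B3LYP-D3(BJ)/def2-SVP in the gas phase, in electronic energy, above the separated molecules.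

The two ends of the step come next. I take the levels in the same order. The geometry's own level gives a -75.8 kcal/mol reaction energy at B3LYP-D3(BJ)/def2-SVP in the gas phase, in electronic energy, between the separate, relaxed molecules of the two sides. On the same minima, the next single point brings a -82.7 kcal/mol reaction energy at ωB97X-D/def2-SVP//B3LYP-D3(BJ)/def2-SVP in the gas phase, in electronic energy, between the separate, relaxed molecules of the two sides. The last one brings a -73.7 kcal/mol reaction energy at ωB97X-D/def2-TZVP//B3LYP-D3(BJ)/def2-SVP in the gas phase, in electronic energy, between the separate, relaxed molecules of the two sides.

Back to the barrier. How far does each single point stand from the geometry's own level? I take the functional switch to begin with: set against B3LYP-D3(BJ)/def2-SVP, ωB97X-D/def2-SVP//B3LYP-D3(BJ)/def2-SVP raises the barrier, counted from the separated molecules, by 3.5 kcal/mol; both barriers are in electronic energy in the gas phase. Then I take the basis set switch on top of it: set against B3LYP-D3(BJ)/def2-SVP, ωB97X-D/def2-TZVP//B3LYP-D3(BJ)/def2-SVP raises the barrier, counted from the separated molecules, by 7.7 kcal/mol; both barriers are in electronic energy in the gas phase.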